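`C[C@@H:8]1[CH:1]=[C:4](c2ccccn2)[CH2:5][C:6]1=[O:2]`

The bonds that have to break are C8-C6 and C5-C6, the two ring bonds at the carbonyl carbon, in `C[C@@H:8]1[CH:1]=[C:4](c2ccccn2)[CH2:5][C:6]1=[O:2]>>C/[CH:8]=[CH:1]/[C:4](c1ccccn1)=[CH2:5].[C-:6]#[O+:2]`. As drawn, from left to right, this step is a cheletropic loss of carbon monoxide from a cyclic ketone to a diene.

The reactant `C[C@@H:8]1[CH:1]=[C:4](c2ccccn2)[CH2:5][C:6]1=[O:2]` is a ketone in a five-membered carbon ring. Going round the ring from the carbonyl carbon C6, which carries O2, the next atom is C5, a methylene carbon joined to C4. C4 carries a pyridine ring, attached through the ring carbon next to the pyridine nitrogen, and has a double bond to C1. C1 bears one hydrogen and is joined to C8. C8 bears one hydrogen and a methyl group, is a stereocentre as drawn, and closes the ring back to C6. The ketone carbon is therefore flanked by two saturated carbons, C5 and C8, and each of these is also bonded to one end of the alkene.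

C8-C6 and C5-C6 are both lost in this step, and no bond forms between atoms that were unbonded in the ketone. C6 and O2 leave as `[C-:6]#[O+:2]`, in which C6-O2 is drawn as a triple bond, with a formal negative charge on C6 and a formal positive charge on O2. The other four ring atoms remain as the open-chain diene `[CH2:5]=[C:4](/[CH:1]=[CH:8]/C)c1ccccn1`. C8-C1 rises to a double bond, drawn trans, with the methyl group on C8 and C4 on C1 on opposite sides. C4-C5 rises to a double bond, and C5 is now a methylene end. C1-C4 drops to a single bond linking the two alkenes. The pyridine ring stays on C4, and C8 is no longer a stereocentre.

Both barriers count from the reactant at its lowest located minimum, at B3LYP-D3(BJ)/def2-SVP in the gas phase, with geometries and harmonic frequencies of that level; in this class one molecule passes through the saddle point. The energy that vibrations keep at absolute zero, the zero-point energy, differs between starting point and saddle point: that difference is added. In electronic energy 52.0 kcal/mol, with zero-point energy 49.3 kcal/mol: this reaction's correction comes to -2.7 kcal/mol. 383 reactions of the class are counted: their median correction is -2.5 kcal/mol, and four of five run from -2.8 kcal/mol to -2.3 kcal/mol. Among these reactions a correction of -2.5 kcal/mol brought the electronic barrier to the one with zero-point energy, within a margin of 0.3 kcal/mol, in at least four cases in five. 52.0 kcal/mol less 2.5 kcal/mol leaves 49.5 kcal/mol; computed: 49.3 kcal/mol; the gap, 0.2 kcal/mol, lies inside the margin.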